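On the alkyne `CC(C)C[C:3]#[CH:6]`, the two reacting carbons are C3 and C6. C6 is the terminal carbon, and its only substituent is one hydrogen. C3 is the internal carbon, and its only substituent is an isobutyl group, attached through that group's methylene carbon. The methine carbon with its two methyl groups is bonded to this methylene carbon and has no bond to C3. The other molecule, diimide `[NH:4]=[NH:2]`, contains no carbon. It consists of two nitrogens, N2 and N4, each carrying a single hydrogen: H2 sits on N2 and H4 on N4. No other group is attached to either nitrogen.

The reaction as drawn takes both of these hydrogens from the nitrogens and places them on the alkyne carbons: `[NH:4]=[NH:2].CC(C)C[C:3]#[CH:6]>>CC(C)C[CH:3]=[CH2:6].[N:4]#[N:2]`. At one end, H4-N4 breaks and the new bond H4-C6 forms. At the other end, N2-H2 breaks and the new bond H2-C3 forms, in the same step. Two bonds to hydrogen are thus lost and two are made. The nitrogen pair leaves as dinitrogen, `[N:4]#[N:2]`, with N4-N2 drawn as a double bond in the reactant and as a triple bond in this product. C6-C3 is a triple bond in the alkyne and a double bond in the alkene `CC(C)C[CH:3]=[CH2:6]`.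

In that alkene, C6 is a methylene end carrying its original hydrogen and the former H4. C3 carries the former H2 and keeps the isobutyl group, and no bond within that group appears among those that change. The drawn equation fixes which atoms end up bonded to which, and that is all it shows.

This reaction's class has a card, which rests on 43 reactions of our own computing; each is, as drawn, a diimide reduction of an alkyne, and has a path that joins its two ends; all of them pair diimide in its cis form with ethyne or another terminal alkyne. Energies are electronic energies at ωB97M-V/def2-TZVP//B3LYP-D3(BJ)/def2-SVP in the gas phase; a barrier counts from the separated molecules. From 2.1 kcal/mol to 3.9 kcal/mol run the middle eight tenths of the card's barriers; the median of all is 3.4 kcal/mol. With each member left out in turn, the median of the others misses its barrier by 0.6 kcal/mol on the mean and comes within two kcal/mol for 95% of them. This reaction's own estimate, made without it, is 3.4 kcal/mol. Calculated, the barrier is 3.4 kcal/mol. Among the card's barriers this one lies inside the span that holds eight of ten. The estimate came out exactly right, to the tenth; the card's mean error is 0.6 kcal/mol. At the saddle point, for H4-C6 eight of ten of the card's reactions have 1.67 Å to 1.75 Å, the card estimates 1.72 Å, and the calculation gives 1.69 Å; for H2-C3 eight of ten of the card's reactions have 1.72 Å to 1.78 Å, the card estimates 1.75 Å, and the calculation gives 1.71 Å; for H4-N4 eight of ten of the card's reactions have 1.11 Å to 1.13 Å, the card estimates 1.11 Å, and the calculation gives 1.12 Å; for N2-H2 eight of ten of the card's reactions have 1.10 Å to 1.11 Å, the card estimates 1.11 Å, and the calculation gives 1.12 Å. Judged by how far the bond changes have come, the transition state is early.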